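`CC/[CH:1]=[CH:6]/[CH:7]=[CH2:3].N#C[C:5]#[CH:8]>>CC[C@@H:1]1[CH:6]=[CH:7][CH2:3][CH:8]=[C:5]1C#N`

`O=[N+]([O-])/[CH:1]=[CH:6]/[CH:7]=[CH2:3].N#C[C:5]#[CH:8]>>N#C[C:5]1=[CH:8][CH2:3][CH:7]=[CH:6][C@H:1]1[N+](=O)[O-]`

Each of the two reactions drawn here, read from left to right, is a Diels-Alder reaction with an alkyne as the dienophile.

One group separates the two structures: the substituent on C1 is an ethyl group in the ethyl member and a nitro group in the nitro member. In both members, the diene is an open chain of four conjugated carbons, C1, C6, C7 and C3, with double bonds C6-C1 and C3-C7 and a terminal methylene at C3. The alkyne, identical in both members, is cyanoacetylene: C8 carries a hydrogen, and C5 carries the cyano group. Two bonds form, C3-C8 and C1-C5, and no bond breaks. C3-C7 and C6-C1 drop to single bonds, C7-C6 rises to a double bond, and C8-C5 drops from a triple to a double bond. The varied group stands directly on C1, an atom that gains a bond, and it stays attached there. Each product is a cyclohexadiene whose ring of six carbons runs C1, C6, C7, C3, C8, C5, with double bonds C7-C6 and C8-C5 and a methylene at C3. In each product, C1 holds the varied group and one hydrogen and is drawn with a single configuration, and the neighbouring ring atom C5 holds the cyano group.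

Electronic energy and the level B3LYP-D3(BJ)/def2-SVP apply to every barrier here; both members' barriers are counted from the separated molecules; no structure is optimised anew in the solvent model: the geometries are the gas-phase ones; two barriers that lie 1.0 kcal/mol or less apart count as too close to call.

The barriers in the gas phase are 10.2 kcal/mol for the ethyl member and 15.6 kcal/mol for the nitro member, a gap of 5.4 kcal/mol with the ethyl member as the lower.

The ethyl member comes to a barrier of 9.9 kcal/mol in a conductor-like polarizable continuum model of acetonitrile, the nitro member to one of 13.6 kcal/mol; the ethyl member's is the lower by 3.7 kcal/mol.

Set against the gas phase, the conductor-like model of acetonitrile moves the ethyl member's barrier by -0.3 kcal/mol and the nitro member's by -2.0 kcal/mol; the gap, the nitro member's barrier less the ethyl member's, goes from +5.4 kcal/mol to +3.7 kcal/mol: a move of 1.7 kcal/mol.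

Taking the counted pairs of the class together, 195 pairs of 214 reactions, barriers move by 0.7 kcal/mol in the median, gaps by 0.5 kcal/mol, each taken without its sign; in eight of ten pairs the gap moves by 0.9 kcal/mol at most; 122 of the pairs have a gap that is called in the gas phase: in the conductor-like model of acetonitrile the order is kept in 108 of these, turned round in none and too close to call in 14; this pair is one of those counted.

Where a further pair of the class comes in, the estimate of the gap in the conductor-like model of acetonitrile is the gap in the gas phase, to within 0.9 kcal/mol in eight cases of ten; the barriers themselves move somewhat further: 0.7 kcal/mol in the median against 0.5 kcal/mol, less than twice as far; how true the continuum model is lies outside these numbers.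

The gap of this pair moves by 1.7 kcal/mol, which lies beyond the 0.9 kcal/mol that covers eight cases of ten; the order of the two holds, with the ethyl member the lower in the gas phase as in the conductor-like model of acetonitrile.

How often such an estimate holds was counted on some computed cases of the class; for further cases it may hold less often.

With the geometries unchanged, a better level, ωB97M-V/def2-TZVP, gives gas-phase barriers of 18.4 kcal/mol for the ethyl member and 22.7 kcal/mol for the nitro member.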